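At the reactant end nothing has changed yet, and two molecules stand side by side: `c1coc([C:2]([CH:8]=[CH2:1])=[O:4])c1`, a vinyl ketone that carries a furan ring on its carbonyl carbon, and `C1[CH:7]=[CH:9]1`, a three-membered carbocycle with one double bond. The product is `c1coc([C:2]2=[CH:8][CH2:1][C@H:7]3C[C@H:9]3[O:4]2)c1`.

What must happen to get from one side to the other can be read off the drawings. The chain C1, C8, C2, O4 of the ketone supplies four atoms, and the ring double bond C7-C9 supplies two. C1-C7 forms and O4-C9 forms. C1-C8 drops to a single bond, C2-O4 drops to a single bond, and C7-C9 drops to a single bond. C8-C2 rises to a double bond. The furan ring and the methylene group of the small ring take no part in these changes. In the product a six-membered ring that holds one oxygen shares an edge with the three-membered ring.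

At the transition state the reacting atoms form a ring of six atoms, and the arrangement is endo. Three things are open. Does the path pass through any resting place between the two ends? Where on it does the transition state lie? How high is it?

On the course of the reaction as a whole, the path runs in one stage.

Following the two new bonds needs a measure of how far each has come: by bond order is meant the Wiberg bond order in the IAO basis, by charge the IAO charge. The energies need a convention as well: barriers are counted from the complex of the two partners; unless something else is named they are given in electronic energy, in the gas phase, at B3LYP-D3(BJ)/def2-SVP.

The atoms to watch on the climb are the two pairs that have to meet, C1 with C7 and O4 with C9. 26% into the stretch of the path in which the bonds change, the electronic energy at B3LYP-D3(BJ)/def2-SVP in the gas phase stands at 9.0 kcal/mol above the complex of the two partners; C1-C7 is 2.31 Å long (bond order 0.21), O4-C9 is 2.35 Å long (0.13).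

Where is the top? The search for the saddle point shows that the transition state lies at 37% of the stretch of the path in which the bonds change, and judged by how far the bond changes have come, the transition state is early.

How high is that top? The path's own level gives a barrier in electronic energy above the complex of the two partners at B3LYP-D3(BJ)/def2-SVP in the gas phase that comes to 10.4 kcal/mol. A single-point energy on the same geometries yields a barrier in electronic energy above the complex of the two partners at ωB97M-V/def2-TZVP//B3LYP-D3(BJ)/def2-SVP in the gas phase that comes to 14.7 kcal/mol.

How do the two new bonds proceed along the path? For the carbon-carbon contact, C1-C7 reaches half of its change at 45% of the stretch of the path in which the bonds change. For the contact to oxygen, O4-C9 reaches half of its change at 59% of that stretch.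

What remains is the product end, where the same two pairs of atoms are worth a look again, now as members of the new ring. 98% into the stretch of the path in which the bonds change, the electronic energy at B3LYP-D3(BJ)/def2-SVP in the gas phase stands at 35.9 kcal/mol below the complex of the two partners; C1-C7 is 1.55 Å long (bond order 0.97), O4-C9 is 1.56 Å long (0.87).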